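Which groups sit on the reacting atoms? The reaction as drawn is `c1ccc([C:9]#[N+:8][S-:5])cc1.CS[CH:2]=[CH2:4]>>CS[C@@H:2]1[C:9](c2ccccc2)=[N:8][S:5][CH2:4]1`. C9 carries the phenyl ring and a triple bond to N8, which bears the formal plus charge, and S5 at the end of that chain bears the formal minus charge. In the alkene, C2 carries the methylthio group and C4 is a methylene end. C9-C2 and S5-C4 form, C2-C4 drops to a single bond, and C9-N8 is drawn double in the product. The product contains a five-membered ring.

As drawn, from left to right, this step is a 1,3-dipolar cycloaddition of a nitrile sulfide to an alkene.

What would one expect from these structures? The forecaster reasoned that a fragile dipole would react readily with the alkene. It reasoned that the methylthio group would raise the highest occupied orbital of the alkene. It thought that C4 would prefer to meet C9 and that the drawn pairing with S5 would cost a slightly higher barrier. The forecaster concluded that the reactivity of the dipole would keep that barrier in check. The forecaster reasoned that a weak dipole would give way to a closed ring with two new sigma bonds and no charge separation. It argued that the carbon-sulfur and nitrogen-sulfur bonds would be weaker than their oxygen analogues and would temper the energy released. It expected the step to stay exothermic.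

How high is the barrier? One convention comes first: unless the sentence names something else, read every energy as electronic energy at ωB97M-V/def2-TZVP on geometries from B3LYP-D3(BJ)/def2-SVP in the gas phase and every barrier as measured from the separated molecules. For this step the calculation finds a barrier that comes to 11.1 kcal/mol in electronic energy above the separated molecules at ωB97M-V/def2-TZVP//B3LYP-D3(BJ)/def2-SVP in the gas phase. The blind forecast of 13.0 kcal/mol for the barrier in electronic energy above the separated molecules at ωB97M-V/def2-TZVP//B3LYP-D3(BJ)/def2-SVP in the gas phase came out 1.9 kcal/mol too high, which counts as a hit.

From where else can the climb be counted? The two partners also form a complex at the reactant end of the path. The same saddle point has a barrier that comes to 18.2 kcal/mol in electronic energy above the complex of the two partners at ωB97M-V/def2-TZVP//B3LYP-D3(BJ)/def2-SVP in the gas phase.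

How far apart do the two zeros lie on the level of the geometries? Counted from the complex of the two partners the barrier in electronic energy at B3LYP-D3(BJ)/def2-SVP in the gas phase is 9.4 kcal/mol higher than counted from the separated molecules. The depth of the complex is no sharp number here: in a double-zeta basis close partners borrow each other's basis functions, and that lowers both the complex and the transition state by a few kcal/mol against the separated molecules.

What do other levels give on the same structures? On the geometries optimised at B3LYP-D3(BJ)/def2-SVP, the saddle point's and those of the minima on both sides, the barrier in electronic energy above the separated molecules in the gas phase comes to 6.0 kcal/mol at B3LYP-D3(BJ)/def2-SVP, 6.4 kcal/mol at B3LYP-D3(BJ)/6-31G(d), 11.1 kcal/mol at M06-2X/6-311+G(d,p) and 11.1 kcal/mol at ωB97M-V/def2-TZVP. Taking the levels one at a time, from B3LYP-D3(BJ)/def2-SVP to B3LYP-D3(BJ)/6-31G(d)//B3LYP-D3(BJ)/def2-SVP the barrier, counted from the separated molecules, moves by 0.4 kcal/mol: the two values count as about the same; both barriers are in electronic energy in the gas phase. Next, from B3LYP-D3(BJ)/def2-SVP to M06-2X/6-311+G(d,p)//B3LYP-D3(BJ)/def2-SVP the barrier, counted from the separated molecules, rises by 5.1 kcal/mol; both barriers are in electronic energy in the gas phase.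

Where does the step lead? The calculation has a reaction energy of -50.3 kcal/mol in electronic energy between the separate, relaxed molecules of the two sides at ωB97M-V/def2-TZVP//B3LYP-D3(BJ)/def2-SVP in the gas phase. The blind forecast of -52.0 kcal/mol for the reaction energy in electronic energy between the separate, relaxed molecules of the two sides at ωB97M-V/def2-TZVP//B3LYP-D3(BJ)/def2-SVP in the gas phase came out 1.7 kcal/mol too low, which counts as a hit. The path has a reaction energy of -43.3 kcal/mol in electronic energy between the minima at the two ends of the path at ωB97M-V/def2-TZVP//B3LYP-D3(BJ)/def2-SVP in the gas phase. It also has a reaction energy of -34.5 kcal/mol in electronic energy between the minima at the two ends of the path at B3LYP-D3(BJ)/def2-SVP in the gas phase.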